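`c1ccc([N-:4][N+:6]#[CH:8])cc1.CCOC[C:2]#[CH:1]`

What does each molecule bring to this step, and which bonds are new and which are gone on the product side?

The ring of atoms in which the bonds change has five members, N4, N6 and C8 from one molecule and C1 and C2 from the other, as the reaction drawn here makes plain: `c1ccc([N-:4][N+:6]#[CH:8])cc1.CCOC[C:2]#[CH:1]>>CCOC[c:2]1[n:4](-c2ccccc2)[n:6][cH:8][cH:1]1`.

The step drawn here, read from left to right, is a 1,3-dipolar cycloaddition of a nitrile imine to an alkyne.

The molecule on the left is the nitrile imine, a chain of three reacting atoms: N4 bears a formal negative charge and a phenyl group, N6 bears a formal positive charge, and C8 is a terminal carbon with one hydrogen, joined to N6 by a triple bond. The second molecule is ethyl propargyl ether, whose triple bond C1-C2 has a hydrogen at C1, while C2 carries the ethoxymethyl group. The product is a single molecule, a pyrazole in which neither nitrogen carries a formal charge. Two bonds form: C8-C1 joins the two carbon ends that carry hydrogen, and N4-C2 joins the nitrogen bearing the phenyl group to the alkyne carbon bearing the ethoxymethyl group. As drawn, no bond between the labelled atoms breaks; the triple bonds C8-N6 and C1-C2 stand in the product as bonds of the ring.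

Energies, geometries and harmonic frequencies alike come from B3LYP-D3(BJ)/def2-SVP, gas phase; both reaction energies are differences between the separate, relaxed molecules of the two sides, product side less reactant side; the class is one in which two molecules become one.

A correction of +6.6 kcal/mol leads from this step's reaction energy of -111.2 kcal/mol in electronic energy to -104.6 kcal/mol with zero-point energy.

The correction is a change in zero-point energy, the energy that every vibration keeps even at absolute zero: one molecule made from two has more vibrations than the two had together.

For the 22,029 computed steps of whatever class in which two molecules become one, the largest with 28 non-hydrogen atoms, the corrections centre on a median of +4.5 kcal/mol, with four in five between +3.4 kcal/mol and +5.6 kcal/mol; for a step whose class is not counted, that gives: electronic reaction energy plus 4.5 kcal/mol, margin 1.1 kcal/mol. That margin comes from the classes counted, most of them cycloadditions, and holds less often outside them.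

In this class by itself 384 steps are counted: a median correction of +5.8 kcal/mol, with four in five from +5.3 kcal/mol to +7.0 kcal/mol; the step told here stands inside that range.

The class's rule gives a further step's reaction energy with zero-point energy as its electronic reaction energy plus 5.8 kcal/mol, give or take 1.2 kcal/mol, as far as that range reaches from the median; such a margin covers the correction alone and says nothing of how accurate either reaction energy is.

Here the rule by the count of molecules yields -106.7 kcal/mol and the calculation -104.6 kcal/mol: a gap of 2.1 kcal/mol, outside that rule's margin of 1.1 kcal/mol.

The class's rule yields -111.2 kcal/mol plus 5.8 kcal/mol, that is -105.4 kcal/mol, and leaves 0.8 kcal/mol to the computed -104.6 kcal/mol: inside the class's margin of 1.2 kcal/mol; of the two the class's rule lands nearer.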